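Two bonds have to be made in this step, `C/[C:7](c1cccc([N+](=O)[O-])c1)=[S+:2]\[O-:1].CC(=O)[C:4]#[CH:5]>>CC(=O)[C:4]1=[CH:5][C@:7](C)(c2cccc([N+](=O)[O-])c2)[S:2][O:1]1`: C7-C5 forms between the methyl-bearing carbon of one molecule and the terminal carbon of the other, and O1-C4 forms between the oxygen of the first molecule and the internal carbon of the triple bond. In the same step, C7-S2 drops to a single bond and C5-C4 drops to a double bond.

The molecule that supplies C7, S2 and O1 is `C/[C:7](c1cccc([N+](=O)[O-])c1)=[S+:2]\[O-:1]`. Its three reacting atoms form a chain: C7 is double-bonded to S2, S2 carries a formal positive charge, and O1, bonded to S2 alone, carries a formal negative charge. C7 bears a methyl group and a phenyl ring with a nitro group meta to C7. As drawn, the methyl group stands cis to O1 and the aryl ring stands trans to it. S2 carries no substituent beyond C7 and O1.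

The molecule that supplies C4 and C5 is `CC(=O)[C:4]#[CH:5]`, a terminal alkyne. C5 carries a hydrogen, and C4 carries an acetyl group, whose carbonyl carbon is bonded directly to C4.

The product is `CC(=O)[C:4]1=[CH:5][C@:7](C)(c2cccc([N+](=O)[O-])c2)[S:2][O:1]1`, a neutral five-membered ring that runs O1, C4, C5, C7, S2 and back to O1. No formal charge remains on S2 or O1, which are ring neighbours. The acetyl group stands on C4, outside the ring, and C4 is the ring carbon bonded to O1. C5 keeps its hydrogen. C7 is now a saturated, fully substituted stereocentre, drawn with a single configuration, and it bears the methyl group and the nitro-substituted aryl ring, with S2 and C5 as its ring neighbours.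

A card of this reaction's class is counted over 43 reactions that we have computed ourselves, each with a path that joins its two ends; each is, as drawn, a 1,3-dipolar cycloaddition of a sulfine (a thiocarbonyl oxide) to an alkyne; all of them are computed here along the path that bonds the substituted carbon of the alkyne to the oxygen end of the dipole, and vary in the group trans to the oxygen on the thiocarbonyl S-oxide's methyl-bearing carbon and in the group on the triple bond; this reaction, of which the same holds, is not among them. At ωB97M-V/def2-TZVP//B3LYP-D3(BJ)/def2-SVP in the gas phase, all energies are electronic; a barrier counts from the separated molecules. On the card the middle eight tenths of the barriers run from 18.5 kcal/mol to 23.8 kcal/mol, around a median of 21.2 kcal/mol: that median is the estimate for this reaction. Tried on its own members, each left out in turn, the median of the others misses the calculated barrier by 1.7 kcal/mol on the mean; 60% of these estimates lie within two kcal/mol. This reaction's barrier from the calculation itself is 18.0 kcal/mol. Against the card's middle eight tenths this barrier lies under the span's lower end. The estimate came out 3.2 kcal/mol too high, a miss larger than the card's mean error of 1.7 kcal/mol. At the saddle point, for C7-C5 eight of ten of the card's reactions have 2.06 Å to 2.26 Å; their median, the estimate, is 2.12 Å, and the calculation gives 2.09 Å, 0.03 Å from it; for O1-C4 eight of ten of the card's reactions have 2.08 Å to 2.44 Å; their median, the estimate, is 2.28 Å, and the calculation gives 2.28 Å, 0.00 Å from it. O1-C4 is the longer of the two forming bonds in the card's estimate and in the calculation alike. As judged by how far its bonds have changed, the saddle point is early.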